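The forecaster saw the structures, the bonds that change, the level and the medium, and it saw no number of the calculation. The reaction as drawn is `[CH2:7]=[O+:2][O-:5].C[C:4](C)=[CH:3]C=O>>C[C:4]1(C)[CH2:7][O:2][O:5][C@@H:3]1C=O`. As drawn, from left to right, this step is a 1,3-dipolar cycloaddition of a carbonyl oxide to an alkene. Partner A is `[CH2:7]=[O+:2][O-:5]`, which bears O2, O5 and C7, and partner B is `C[C:4](C)=[CH:3]C=O`, which bears C3 and C4. Partner A is a chain of three heavy atoms: the methylene end C7 is double-bonded to O2, which bears the formal positive charge, and the terminal oxygen O5 bears the formal negative charge. In partner B, C4 carries two methyl groups and is double-bonded to C3, and C3 carries the formyl group. Two bonds form, C7-C4 and O5-C3. C7-O2 and C4-C3 each drop to a single bond. The product `CC1(C)COO[C@@H]1C=O` holds a five-membered ring.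

The forecaster reasoned that the step should release much energy, since two sigma bonds form and only pi character is lost. It concluded that the transition state should therefore be early. The forecaster also argued that long forming bonds and a little-changed partner B would point the same way. On the height of the barrier, the forecaster reasoned that C7 would act as an electrophilic carbon bonding to the electron-poor end of the alkene. It thought that the formyl group on C3 would give the nucleophilic oxygen O5 no special welcome either. This mismatch should make the climb harder, while the great reactivity of partner A should keep it within bounds. For the geometry, the forecaster expected O5-C3 to be the tighter contact at the saddle point. It expected the two methyl groups on C4 to push C7 outward and so stretch C7-C4.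

What follows is electronic energy at ωB97M-V/def2-TZVP on geometries from B3LYP-D3(BJ)/def2-SVP in the gas phase wherever nothing else is named, with each barrier counted from the separated molecules. How high is the step? The climb comes out as a barrier of 5.1 kcal/mol in electronic energy above the complex of the two partners at ωB97M-V/def2-TZVP//B3LYP-D3(BJ)/def2-SVP in the gas phase. The calculation then has a barrier of -2.5 kcal/mol in electronic energy above the separated molecules at ωB97M-V/def2-TZVP//B3LYP-D3(BJ)/def2-SVP in the gas phase. The blind forecast of 9.0 kcal/mol for the barrier in electronic energy above the separated molecules at ωB97M-V/def2-TZVP//B3LYP-D3(BJ)/def2-SVP in the gas phase was 11.5 kcal/mol too high. Counted from the separated molecules this barrier is negative: the two first bind to a complex 7.6 kcal/mol below them, and the saddle point still lies below where they started. For the step as a whole there is a -66.3 kcal/mol reaction energy in electronic energy between the separate, relaxed molecules of the two sides at ωB97M-V/def2-TZVP//B3LYP-D3(BJ)/def2-SVP in the gas phase.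

The optimised transition state is exo, with the formyl group s-cis to the reacting C4-C3 double bond. Its carbon-carbon contact stands as C7-C4 at 2.27 Å at the transition state. The forecast of 2.40 Å for C7-C4 was 0.13 Å too long, which counts as a hit. The carbon-oxygen contact comes in as O5-C3 at 2.43 Å. The forecast of 2.05 Å for O5-C3 was 0.38 Å too short. The ring of the product has C7-C4 at 1.55 Å at the product end of the path and O5-C3 at 1.42 Å.

What does reaching this geometry cost? The electronic distortion energy of partner A at B3LYP-D3(BJ)/def2-SVP in the gas phase, 5.0 kcal/mol, and that of partner B, 4.6 kcal/mol, are about the same. Against that cost stands an electronic interaction energy of -15.7 kcal/mol between the two distorted partners at the transition state at B3LYP-D3(BJ)/def2-SVP in the gas phase. On the orbital side, the gap from the HOMO of partner B to the LUMO of partner A at B3LYP-D3(BJ)/def2-SVP, 4.2 eV, is smaller than the gap from the HOMO of partner A to the LUMO of partner B at B3LYP-D3(BJ)/def2-SVP, 5.0 eV. Bond orders are Wiberg bond orders in the IAO basis and charges are IAO charges, at B3LYP-D3(BJ)/def2-SVP. The flow of charge is this: partner B has given up 0.05 e of charge at the transition state, and partner A has taken up 0.05 e of charge at the transition state.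

How far have the bonds come? Along the path the bonds change in one stage. The forming bonds show a bond order of 0.27 for C7-C4 at the transition state and a bond order of 0.18 for O5-C3, and the two bonds drawn double in the partners stand at a bond order of 1.39 for C7-O2 and a bond order of 1.53 for C4-C3. C7-C4 has made 26% of its change in bond order, and O5-C3 has made 17% of its change in bond order. The two forming bonds have made 22% of their change in bond order on average. The blind forecast that the transition state would be early holds: the saddle point is early.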